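Which bonds have to be made and broken to carry `CC(C)/[N:3]=[C:2](\C)[CH-:4][N+:6]#[C:7]C>>CC(C)[n:3]1[c:7](C)[n:6][cH:4][c:2]1C` from open chain to ring, and what barrier does that step have?

The step drawn here, read from left to right, is a ring closure of a C-imidoyl nitrile ylide to an imidazole.

C7-N3 is the one bond that has to be made: it joins the imine nitrogen N3 to C7, the carbon at the other end of the reacting chain. No bond has to break outright. Three bonds change their order: C2-N3, C4-C2 and C7-N6. As drawn in the reactant, C2-N3 is a double bond, C4-C2 a single bond and C7-N6 a triple bond.

Now take the reactant atom by atom, starting from the imine end. N3 carries the isopropyl group. C2 carries a methyl group and links the imine to C4. C4 carries one hydrogen and the formal negative charge. N6 is bonded to C4, has the formal positive charge and holds the triple bond to C7. C7 carries the other methyl group, which ends the chain.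

The product has a new five-membered ring, made of N3, C7, N6, C4 and C2 and closed by C7-N3. Written with alternating bonds, the ring has a double bond at C4-C2 and another at C7-N6, and C2-N3 is a single bond. N3 now bears the isopropyl group and two ring carbons, C7 bears its methyl group between the two ring nitrogens, and both formal charges are gone.

Barriers from the reactant at its lowest located minimum, in electronic energy, in the gas phase, on geometries optimised at B3LYP-D3(BJ)/def2-SVP. Between B3LYP-D3(BJ)/def2-SVP and B3LYP-D3(BJ)/def2-TZVP this step's barrier moves by +0.8 kcal/mol: from 1.4 kcal/mol to 2.2 kcal/mol. Among the 42 steps of its class computed alike the median move is +0.4 kcal/mol; between -0.1 kcal/mol and +0.7 kcal/mol lie eight of ten: this step lies over the upper end of that span. Between B3LYP-D3(BJ)/def2-SVP and B3LYP-D3(BJ)/def2-TZVP the class's median move is small, +0.4 kcal/mol: on a next step of this class computed alike it is the allowance that counts: 0.5 kcal/mol around the barrier at B3LYP-D3(BJ)/def2-SVP with the median added, as in eight of ten or more of these steps. For this step the sum is 1.8 kcal/mol and the barrier at B3LYP-D3(BJ)/def2-TZVP 2.2 kcal/mol: 0.4 kcal/mol apart, within the allowance; that allowance is the span's longer side: a step can lie beyond the nearer end of the span and within the allowance; taken as it is, the barrier at B3LYP-D3(BJ)/def2-SVP misses that at B3LYP-D3(BJ)/def2-TZVP by 0.8 kcal/mol; this step is itself among the 42 steps counted.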